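What does "the barrier" of this step actually mean, when one saddle point can be quoted with so many different numbers?

Start with what sits around the reacting atoms in `COC(=O)OC[CH2:4][N+:5]#[C-:3]`. C4 is a methylene carbon. It carries N5 on one side and a second methylene on the other, and that second methylene leads through an oxygen to the carbonate group with its methyl end. N5 bears the formal plus charge and is triple-bonded to C3, the terminal carbon with the formal minus charge. In `COC(=O)OC[CH2:4][C:3]#[N:5]`, C4 is bonded to C3, and C3 ends in N5 as a cyano group. So C4-C3 forms and C4-N5 breaks, while the rest of the chain stays as drawn.

The step drawn here, read from left to right, is a rearrangement of an isocyanide to a nitrile.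

The forecaster reasoned that a primary carbon such as C4 would gain little stabilization of the positive charge building on it, so the barrier should stand above that of a tertiary or benzylic migrating group. It expected the carbonate oxygen to be too remote to help, and the carbonate group should nudge the barrier slightly upward if anything. On the energy of the whole step, the forecaster reasoned that the nitrile should lie below the isocyanide, since a carbon-carbon single bond would replace a carbon-nitrogen one and a conventional cyano group would replace the charge-separated group. The remote carbonate group was expected to leave this unaltered.

Now for the convention behind the numbers: what follows is electronic energy at ωB97M-V/def2-TZVP on geometries from B3LYP-D3(BJ)/def2-SVP in the gas phase wherever nothing else is named, with each barrier counted from the reactant at its lowest located minimum. The calculation finds a 38.0 kcal/mol barrier in electronic energy above the reactant at its lowest located minimum at ωB97M-V/def2-TZVP//B3LYP-D3(BJ)/def2-SVP in the gas phase. The blind forecast of 38.0 kcal/mol for the barrier in electronic energy above the reactant at its lowest located minimum at ωB97M-V/def2-TZVP//B3LYP-D3(BJ)/def2-SVP in the gas phase was exactly right, which counts as a hit. For the whole step, the computed result is a -20.6 kcal/mol reaction energy in electronic energy between the separate, relaxed molecules of the two sides at ωB97M-V/def2-TZVP//B3LYP-D3(BJ)/def2-SVP in the gas phase. The blind forecast of -22.0 kcal/mol for the reaction energy in electronic energy between the separate, relaxed molecules of the two sides at ωB97M-V/def2-TZVP//B3LYP-D3(BJ)/def2-SVP in the gas phase was 1.4 kcal/mol too low, which counts as a hit.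

Next, keep the same saddle point and change the kind of energy. With the vibrational zero point included, we have a 36.1 kcal/mol barrier in electronic energy with zero-point energy above the reactant at its lowest located minimum at ωB97M-V/def2-TZVP//B3LYP-D3(BJ)/def2-SVP in the gas phase. Enthalpy comes next, with a 36.2 kcal/mol barrier in enthalpy above the reactant at its lowest located minimum at ωB97M-V/def2-TZVP//B3LYP-D3(BJ)/def2-SVP in the gas phase. The harmonic free energy gives a 36.1 kcal/mol barrier in free energy (harmonic, 1 atm) above the reactant at its lowest located minimum at ωB97M-V/def2-TZVP//B3LYP-D3(BJ)/def2-SVP in the gas phase. Treating the low modes separately leaves us with a 36.1 kcal/mol barrier in free energy (low modes after Grimme, 1 atm) above the reactant at its lowest located minimum at ωB97M-V/def2-TZVP//B3LYP-D3(BJ)/def2-SVP in the gas phase.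

For a dissolved species, the standard state of a free energy is the agreed reference concentration at which its free energy is quoted.

On that reference, the harmonic treatment yields a 36.1 kcal/mol barrier in free energy (harmonic, 1 M) above the reactant at its lowest located minimum at ωB97M-V/def2-TZVP//B3LYP-D3(BJ)/def2-SVP in the gas phase. With the low modes treated separately as well, the calculation arrives at a 36.1 kcal/mol barrier in free energy (low modes after Grimme, 1 M) above the reactant at its lowest located minimum at ωB97M-V/def2-TZVP//B3LYP-D3(BJ)/def2-SVP in the gas phase.

Now keep the atoms where they are and change only the method. For this saddle point, keeping the structures of the saddle point and of the minima on both sides as B3LYP-D3(BJ)/def2-SVP gave them, the barrier in electronic energy above the reactant at its lowest located minimum in the gas phase is 43.8 kcal/mol at B3LYP-D3(BJ)/def2-SVP, 40.4 kcal/mol at B3LYP-D3(BJ)/def2-TZVP, 39.9 kcal/mol at PBE0-D3(BJ)/def2-TZVP, 44.6 kcal/mol at ωB97X-D/def2-SVP and 38.0 kcal/mol at ωB97M-V/def2-TZVP. The method that produced the geometries serves as the reference for the shifts. With the basis set changed, set against B3LYP-D3(BJ)/def2-SVP, B3LYP-D3(BJ)/def2-TZVP//B3LYP-D3(BJ)/def2-SVP lowers the barrier, counted from the reactant at its lowest located minimum, by 3.4 kcal/mol, both in electronic energy in the gas phase. Changing the functional as well, set against B3LYP-D3(BJ)/def2-SVP, PBE0-D3(BJ)/def2-TZVP//B3LYP-D3(BJ)/def2-SVP lowers the barrier, counted from the reactant at its lowest located minimum, by 3.9 kcal/mol, both in electronic energy in the gas phase. For the next method, set against B3LYP-D3(BJ)/def2-SVP, ωB97X-D/def2-SVP//B3LYP-D3(BJ)/def2-SVP moves the barrier, counted from the reactant at its lowest located minimum, by 0.8 kcal/mol, which counts as about the same, both in electronic energy in the gas phase.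

Last comes the surrounding medium, which the calculation treats as a continuum. With the first solvent, going from the gas phase to a conductor-like polarizable continuum model of acetonitrile at B3LYP-D3(BJ)/def2-SVP, in electronic energy, raises the barrier, counted from the reactant at its lowest located minimum, by 1.8 kcal/mol. With the same solvent in its second model, going from the gas phase to the SMD (solvation model based on density) continuum model of acetonitrile at B3LYP-D3(BJ)/def2-SVP, in electronic energy, raises the barrier, counted from the reactant at its lowest located minimum, by 1.2 kcal/mol. Turning to the second solvent, going from the gas phase to a conductor-like polarizable continuum model of toluene at B3LYP-D3(BJ)/def2-SVP, in electronic energy, moves the barrier, counted from the reactant at its lowest located minimum, by 0.9 kcal/mol, which counts as about the same. And for that solvent in its second model, going from the gas phase to the SMD (solvation model based on density) continuum model of toluene at B3LYP-D3(BJ)/def2-SVP, in electronic energy, moves the barrier, counted from the reactant at its lowest located minimum, by 0.4 kcal/mol, which counts as about the same.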